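Looking over `C/[N:1]=[CH:9]/[C:3](C1OCCO1)=[N+:7]=[N-:4]>>C[n:1]1[cH:9][c:3](C2OCCO2)[n:7][n:4]1`, I start with the groups: N1 carries a methyl group, C9 carries one hydrogen, and C3 carries the diazo nitrogens N7 and N4 along with an acetal ring.

The step drawn here, read from left to right, is a ring closure of an alpha-diazoimine to a 1,2,3-triazole.

On the left, N1 is the imine nitrogen, double-bonded to C9, and C9 is joined by a single bond to C3, the diazo carbon. C3 is double-bonded to N7, which is double-bonded to the end nitrogen N4. N7 has a formal plus charge and N4 a formal minus charge. The acetal ring is joined to C3 through its carbon between two oxygens, and a two-carbon bridge links those oxygens on the far side of the ring.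

The triazole ring on the right holds five atoms, three nitrogens and two carbons, and the drawing carries no formal charges. The new bond is N1-N4, which closes the ring by joining the imine nitrogen to the end nitrogen of the diazo group. No bond is gone outright. Written with localised bonds, N1-C9 and C3-N7 drop to single bonds and C9-C3 rises to a double bond. N1 now has three partners: the methyl carbon, C9 and N4.

Each reaction energy is taken between the reactant and the product, each at its lowest located minimum; both levels are run on one set of geometries, from B3LYP-D3(BJ)/def2-SVP; electronic energies in the gas phase are used throughout. At B3LYP-D3(BJ)/def2-SVP this step's reaction energy is -22.2 kcal/mol; at B3LYP-D3(BJ)/def2-TZVP it is -19.8 kcal/mol: the reaction energy shifts by +2.4 kcal/mol. Within the class, over 92 counted steps, the shift has a median of +2.3 kcal/mol, eight of ten from +1.9 kcal/mol to +2.8 kcal/mol; among those counted, this step lies inside that span. With a further step of this class in hand, the class's rule gives that step's reaction energy at B3LYP-D3(BJ)/def2-TZVP as the one at B3LYP-D3(BJ)/def2-SVP plus 2.3 kcal/mol, give or take 0.5 kcal/mol (how far that span reaches from its median); what the margin covers is the shift's spread among the counted steps, not the error of either level. This step by the rule: -22.2 kcal/mol plus 2.3 kcal/mol comes to -19.9 kcal/mol, where B3LYP-D3(BJ)/def2-TZVP gives -19.8 kcal/mol, a gap of 0.1 kcal/mol, inside the margin.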